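I start with what is drawn. The reaction is `CC(C)(C)[C:8]#[N+:5][N-:9]C.N#CC[CH:1]=[CH2:4]>>CC(C)(C)[C:8]1=[N:5][N:9](C)[CH2:4][C@H:1]1CC#N`. One partner is `C[N-:9][N+:5]#[C:8]C(C)(C)C`. It has a tert-butyl group on C8 and a methyl group on N9. N5 stands between those two atoms, with a formal plus charge, and N9 has the formal minus charge. The other partner is `[CH2:4]=[CH:1]CC#N`. Its double bond is C1-C4. C4 is a bare methylene end with two hydrogens. C1 has one hydrogen and the cyanomethyl group. In the second member the alkene is `[CH2:4]=[CH:1]C`, and C1 has a methyl group in that place.

Now the bonds. C8-C1 forms. N9-C4 forms. C1-C4 drops to a single bond, and C8-N5 drops from a triple to a double bond. The product `C[N:9]1[CH2:4][C@@H:1](CC#N)[C:8](C(C)(C)C)=[N:5]1` has a five-membered ring made of C8, N5, N9, C4 and C1.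

I fix the change next. It is the group on C1 and nothing else. C1 gains a bond in this step, so the change sits on a reacting atom. The cyano group itself stands one methylene away from C1.

What could anyone say from the structures alone? The forecaster reasoned that the cyano group could act only inductively, through that methylene. It expected this pull to lower the empty orbital of the alkene slightly. The forecaster thought the gap to the occupied orbital of the dipole would shrink. It assumed that the demand for room at C1 would be the same for both groups. The forecaster expected the cyanomethyl member to have the lower barrier. It expected only a small gap, because the effect would be relayed through a saturated carbon.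

Here the level is ωB97M-V/def2-TZVP//B3LYP-D3(BJ)/def2-SVP in the gas phase, energies are told in electronic energy and a barrier is measured from the separated molecules, save where something else is named. On the direction, the blind forecast that the cyanomethyl member would have the lower barrier holds: the barrier in electronic energy above the separated molecules at ωB97M-V/def2-TZVP//B3LYP-D3(BJ)/def2-SVP in the gas phase for the methyl member, 7.5 kcal/mol, is higher than that for the cyanomethyl member, 5.3 kcal/mol. The blind forecast of 1.3 kcal/mol for the gap by which the cyanomethyl member would lie below the other, both barriers taken in electronic energy above the separated molecules at ωB97M-V/def2-TZVP//B3LYP-D3(BJ)/def2-SVP in the gas phase, came out 0.9 kcal/mol too small, which counts as a hit. Stated from the cyanomethyl side, the barrier in electronic energy above the separated molecules at ωB97M-V/def2-TZVP//B3LYP-D3(BJ)/def2-SVP in the gas phase of the cyanomethyl member lies 2.2 kcal/mol below that of the methyl member.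

I go to the transition states now. The changed group stands on C1. The bond to ask about is C8-C1, and then N9-C4. Bond orders are Wiberg bond orders in the IAO basis, at B3LYP-D3(BJ)/def2-SVP. N9-C4 and C8-C1 are about equally far along at the transition state of the cyanomethyl member. In the other member the same question has this answer: at the transition state of the methyl member, C8-C1 and N9-C4 are about equally far along. Setting the two side by side, the two members are about the same in the mean share of their change in bond order that the two forming bonds have made, the share of its change in bond order that C8-C1 has made, the share of its change in bond order that N9-C4 has made and the synchronicity, all at the transition state. As for the position on the path, the transition state is early in both members.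

Where does the step end? It ends at the five-membered ring, and the reaction energy in electronic energy between the separate, relaxed molecules of the two sides at ωB97M-V/def2-TZVP//B3LYP-D3(BJ)/def2-SVP in the gas phase for the methyl member, -69.0 kcal/mol, is higher than that for the cyanomethyl member, -70.4 kcal/mol. One pair of barriers remains: the barrier in electronic energy above the separated molecules at B3LYP-D3(BJ)/def2-SVP in the gas phase for the cyanomethyl member, 1.4 kcal/mol, is lower than that for the methyl member, 3.8 kcal/mol.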